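The alcohol `FC(F)[CH2:9][OH:8]` carries three things on C9 besides its carbon-oxygen bond: the hydrogen H9, a difluoromethyl group and a second hydrogen that takes no part. O8 bears H8. The ketone `Fc1cc(F)cc([C:6](C(F)F)=[O:4])c1` has C6 doubly bonded to O4, and C6 also carries a difluoromethyl group and a phenyl ring with fluorine on two of its carbons. Both C9 and C6 therefore bear a difluoromethyl group, and the ring stands on C6 alone. The step as drawn is `FC(F)[CH2:9][OH:8].Fc1cc(F)cc([C:6](C(F)F)=[O:4])c1>>FC(F)[CH:9]=[O:8].Fc1cc(F)cc([C@H:6](C(F)F)[OH:4])c1`. As drawn, from left to right, this step is an uncatalysed transfer of two hydrogens from an alcohol to a carbonyl group. Two bonds break, H9-C9 and O8-H8, and two form, H9-C6 and H8-O4. C9-O8 rises to a double bond, and C6-O4 drops to a single bond.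

The saddle point of this step and the minima on both sides were optimised at B3LYP-D3(BJ)/def2-SVP, and every other level named here is a single point on those geometries. How high is the barrier at the level of the geometry? What do the other levels give for the same saddle point, and how far apart do the numbers lie? The setting, unless another is named: electronic energy, B3LYP-D3(BJ)/def2-SVP, the gas phase, with a barrier measured from the separated molecules. The step has a barrier that comes to 22.7 kcal/mol above the separated molecules, in electronic energy at B3LYP-D3(BJ)/def2-SVP in the gas phase. The first of the single points gives a barrier that comes to 20.8 kcal/mol above the separated molecules, in electronic energy at PBE0-D3(BJ)/def2-SVP//B3LYP-D3(BJ)/def2-SVP in the gas phase. With a further functional in the same basis set, the calculation arrives at a barrier that comes to 26.3 kcal/mol above the separated molecules, in electronic energy at ωB97X-D/def2-SVP//B3LYP-D3(BJ)/def2-SVP in the gas phase. Finally, the one single point in another basis set yields a barrier that comes to 32.9 kcal/mol above the separated molecules, in electronic energy at M06-2X/def2-TZVP//B3LYP-D3(BJ)/def2-SVP in the gas phase.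

What separates the two sides of the step, the alcohol and ketone on the left and the aldehyde and alcohol on the right? The drawn step has a reaction energy that comes to 6.8 kcal/mol between the separate, relaxed molecules of the two sides, in electronic energy at B3LYP-D3(BJ)/def2-SVP in the gas phase. In the same sequence of levels, the next entry is a reaction energy that comes to 6.5 kcal/mol between the separate, relaxed molecules of the two sides, in electronic energy at PBE0-D3(BJ)/def2-SVP//B3LYP-D3(BJ)/def2-SVP in the gas phase. Then comes a reaction energy that comes to 5.8 kcal/mol between the separate, relaxed molecules of the two sides, in electronic energy at ωB97X-D/def2-SVP//B3LYP-D3(BJ)/def2-SVP in the gas phase. The sequence closes with a reaction energy that comes to 5.6 kcal/mol between the separate, relaxed molecules of the two sides, in electronic energy at M06-2X/def2-TZVP//B3LYP-D3(BJ)/def2-SVP in the gas phase.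

How far does each single-point barrier stand from the barrier at the level of the geometry? The sequence opens as before: with B3LYP-D3(BJ)/def2-SVP as the reference, PBE0-D3(BJ)/def2-SVP//B3LYP-D3(BJ)/def2-SVP gives a barrier, counted from the separated molecules, that is 1.9 kcal/mol lower, in electronic energy in the gas phase. Next, with B3LYP-D3(BJ)/def2-SVP as the reference, ωB97X-D/def2-SVP//B3LYP-D3(BJ)/def2-SVP gives a barrier, counted from the separated molecules, that is 3.6 kcal/mol higher, in electronic energy in the gas phase. Finally, with B3LYP-D3(BJ)/def2-SVP as the reference, M06-2X/def2-TZVP//B3LYP-D3(BJ)/def2-SVP gives a barrier, counted from the separated molecules, that is 10.2 kcal/mol higher, in electronic energy in the gas phase.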